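`C=[C:8]([NH:3][NH:9]N)[CH3:1]`

The ring of five atoms at the saddle point of this step, C1, H9, N9, N3 and C8 in that sequence around it, belongs to the reaction `C=[C:8]([NH:3][NH:9]N)[CH3:1]>>[CH4:1].C=[C-:8]/[NH+:3]=[N:9]/N`. The bonds that change in this step: a carbon-hydrogen bond forms, a carbon-carbon bond breaks, a hydrogen-nitrogen bond breaks and a nitrogen-nitrogen single bond becomes a double bond; the members of its class, steps that start from one molecule, drawn from a public data set and recomputed here, share this pattern. For the class it counts which bonds change and which of them share an atom, nothing else in the molecule; no member has more than 10 non-hydrogen atoms. The reactant `C=[C:8]([CH3:1])[NH:3][NH:9]N` is a single uncharged molecule with three nitrogen atoms in an unbranched chain, attached through N3 to C8. C8 bears the methyl carbon C1, a methylene group through a carbon-carbon double bond, and N3, and it carries no hydrogen. C1 bears three hydrogens. N3 bears one hydrogen and is bonded to N9. N9 bears H9 and the terminal amino group. C1-C8 breaks and N9-H9 breaks, C1 and H9 are joined by the new bond C1-H9, and N3-N9 rises to a double bond. The products are methane, `[CH4:1]`, with H9 as the fourth hydrogen on C1, and `C=[C-:8]/[NH+:3]=[N:9]/N`. In this second product N9 bears the amino group and no hydrogen, N3 bears one hydrogen and a formal positive charge, and C8, bonded to N3 and the methylene carbon, bears a formal negative charge. In this class one molecule passes through the saddle point; its barriers here are measured from the minimum at the reactant end of the path, at B3LYP-D3(BJ)/def2-SVP, on that level's own geometries and harmonic frequencies, the gas ideal at 1 atm, 298.15 K. Zero-point energy, thermal enthalpy and entropy all change on the way up; the first two changes, and minus the temperature times the third, make the electronic barrier a free energy of activation. This step's barrier goes from 87.6 kcal/mol in electronic energy to 79.7 kcal/mol in free energy: by -7.9 kcal/mol. A lone molecule gives up neither its translation nor much of its rotation on the way up, so the entropy term stays small: -1.3 kcal/mol. 51 of this class's steps give a median correction of -5.5 kcal/mol; their middle four fifths span -6.5 kcal/mol to -4.6 kcal/mol; the step told here lies under that range. For a further step of the class: its electronic barrier less 5.5 kcal/mol, margin 1.0 kcal/mol: enough in at least four of five counted steps. Here: 87.6 kcal/mol less 5.5 kcal/mol leaves 82.1 kcal/mol, against 79.7 kcal/mol computed: 2.4 kcal/mol apart, outside the margin.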